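The forecaster thought first of an acetyl group handed from one carbon to another in a single cyclic event. As drawn, the reactant `C=[C:9]=[C:1](N)[CH2:8][C:4](C)=O` carries an amino group on C1, and C1 is bonded both to the allene carbon C9 and to the methylene carbon C8. The carbonyl carbon C4 of the acetyl group is attached to C8. In the product `C=[C:9]([C:4](C)=O)[C:1](N)=[CH2:8]` the same acetyl carbon is attached to C9. Between the two drawings C4-C8 breaks and C4-C9 forms. C9-C1 drops to a single bond, and C1-C8 rises to a double bond. The four reacting atoms C4, C8, C1 and C9 form a ring of four at the transition state.

The forecaster pictured C4 bound to both termini at once in that ring. The forecaster reasoned that stretching the breaking bond would shift electron density toward the departing acetyl fragment, and it reasoned that the carbonyl group could take that density up. It thought that C1 would acquire cationic character, which the nitrogen lone pair was expected to stabilise. The forecaster concluded that such charge separation should make the shift cheaper than that of a plain alkyl group. It assumed further that the carbonyl group would let the migrating carbon stay roughly trigonal while it bridged. The forecaster judged that the conjugated product would make the step release energy, and it argued that the bridging geometry would nonetheless require both partial bonds to be appreciably present. The transition state was expected to be central, and the breaking bond was expected to be the shorter of the two partial bonds.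

What the calculation gives begins with the geometry of the saddle point, which shows C4-C8 at 1.74 Å and C4-C9 at 1.74 Å at the transition state. For the electronic description, the bond orders are of Wiberg's kind, in the IAO basis and the charges are IAO charges, at B3LYP-D3(BJ)/def2-SVP on the data set's geometries. The migrating carbon is held there by a C4-C8 bond order of 0.71 at the transition state and a C4-C9 bond order of 0.66. On the share of change in each of these two: C4-C8 has made 27% of its change in bond order, and C4-C9 has made 69% of its change in bond order. As a mean, the two forming and breaking bonds have made 48% of their change in bond order on average. The remaining two sides of the ring show a C9-C1 bond order of 1.19 and a C1-C8 bond order of 1.10. The charges that bear on the question of charge separation are 0.34 e on C4, -0.10 e on C9 and -0.37 e on C8.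

The question of height needs a convention: energies are given in electronic energy at B3LYP-D3/TZVP in the gas phase, unless something else is named, and a barrier is counted from the reactant as the data set optimised it on its own. The RGD1 data set gives the energies, at B3LYP-D3/TZVP; ours, on the set's geometries, are the bond orders and charges, at B3LYP-D3(BJ)/def2-SVP; the set assigned the saddle point to this reaction with a trained classifier, and it reports no path followed from it at a DFT level. The data set lists this step in the opposite direction: the side told here as the reactant is the one that it lists as the product, and the barrier told here is counted from the data set's own energies of the saddle point and of that side. For the acetyl shift the calculation gives a 46.2 kcal/mol barrier in electronic energy at B3LYP-D3/TZVP in the gas phase (above the reactant as the data set optimised it on its own). For the balance between the two sides it gives a -13.2 kcal/mol reaction energy in electronic energy at B3LYP-D3/TZVP in the gas phase (between the molecules of the two sides, each as the data set optimised it on its own). The way back has a reverse barrier in electronic energy at B3LYP-D3/TZVP in the gas phase (above the product as the data set optimised it on its own) that comes to 59.4 kcal/mol.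

The verdicts can now be taken item by item. On the height: the blind forecast of 30.0 kcal/mol for the barrier in electronic energy at B3LYP-D3/TZVP in the gas phase (above the reactant as the data set optimised it on its own) lies 16.2 kcal/mol under the calculated value. On the breaking bond: the blind forecast of 2.10 Å for C4-C8 at the transition state is 0.36 Å longer than the calculated value. On the forming bond: the forecast of 2.25 Å for C4-C9 is 0.51 Å longer than the calculated value. On the position of the saddle point: the blind forecast that the transition state would be central holds: the transition state is central.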